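Before any energy is allowed in, what does the drawing show on the reacting atoms? The step as drawn is `C/[CH:3]=[CH:6]/[CH2:8][CH2:7]/[CH:9]=[CH:1]/c1cccc(C#N)c1>>C[C@@H:3]([CH:6]=[CH2:8])[C@@H:1](c1cccc(C#N)c1)[CH:9]=[CH2:7]`. On the left, C3 carries a methyl group and C1 carries a benzene ring with a cyano group at its meta position. C6 and C9 each bear one hydrogen, and C8 and C7 are the two methylene carbons that link the two double bonds. The chain ends, C3 and C1, are the atoms that must meet. C3-C1 forms and C8-C7 breaks. C6-C8 rises to a double bond, as does C7-C9, while C3-C6 and C9-C1 each drop to a single bond. The step drawn here, read from left to right, is a Cope rearrangement.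

So much for connectivity. What has to be known next is where the structures come from: the saddle point and the minima on both sides were optimised at B3LYP-D3(BJ)/def2-SVP in gas phase. At that saddle point the reacting atoms form a ring of six atoms, in a chair. Every other level below is a single point on those optimised structures. How high is the saddle point? Does the answer belong to the structures, or to the level that prices them? And how far apart do the levels stand?

Unless something else is named, an energy here is an electronic energy at B3LYP-D3(BJ)/def2-SVP in the gas phase and a barrier is counted from the reactant at its lowest located minimum. The geometry's own level returns a 33.8 kcal/mol barrier in electronic energy above the reactant at its lowest located minimum at B3LYP-D3(BJ)/def2-SVP in the gas phase. One value from one level proves little, so a sceptic asks for a second. The next single point yields a 33.4 kcal/mol barrier in electronic energy above the reactant at its lowest located minimum at B3LYP-D3(BJ)/6-31G(d)//B3LYP-D3(BJ)/def2-SVP in the gas phase. A third level brings a 40.0 kcal/mol barrier in electronic energy above the reactant at its lowest located minimum at B3LYP/6-31G(d)//B3LYP-D3(BJ)/def2-SVP in the gas phase. Other names deserve a hearing as well, and the calculation arrives at a 38.0 kcal/mol barrier in electronic energy above the reactant at its lowest located minimum at M06-2X/6-31G(d)//B3LYP-D3(BJ)/def2-SVP in the gas phase. The next entry is a 36.6 kcal/mol barrier in electronic energy above the reactant at its lowest located minimum at PBE0-D3(BJ)/def2-SVP//B3LYP-D3(BJ)/def2-SVP in the gas phase. The final single point comes to a 40.4 kcal/mol barrier in electronic energy above the reactant at its lowest located minimum at ωB97X-D/def2-TZVP//B3LYP-D3(BJ)/def2-SVP in the gas phase.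

What about the two minima themselves, taken apart from the saddle point? The geometry's own level reports a reaction energy that comes to 8.1 kcal/mol in electronic energy between the reactant and the product, each at its lowest located minimum at B3LYP-D3(BJ)/def2-SVP in the gas phase. In the same order of levels, the next value is a reaction energy that comes to 8.3 kcal/mol in electronic energy between the reactant and the product, each at its lowest located minimum at B3LYP-D3(BJ)/6-31G(d)//B3LYP-D3(BJ)/def2-SVP in the gas phase. Then comes a reaction energy that comes to 13.0 kcal/mol in electronic energy between the reactant and the product, each at its lowest located minimum at B3LYP/6-31G(d)//B3LYP-D3(BJ)/def2-SVP in the gas phase. The fourth level yields a reaction energy that comes to 7.2 kcal/mol in electronic energy between the reactant and the product, each at its lowest located minimum at M06-2X/6-31G(d)//B3LYP-D3(BJ)/def2-SVP in the gas phase. The fifth yields a reaction energy that comes to 8.7 kcal/mol in electronic energy between the reactant and the product, each at its lowest located minimum at PBE0-D3(BJ)/def2-SVP//B3LYP-D3(BJ)/def2-SVP in the gas phase. The sixth closes the series with a reaction energy that comes to 6.7 kcal/mol in electronic energy between the reactant and the product, each at its lowest located minimum at ωB97X-D/def2-TZVP//B3LYP-D3(BJ)/def2-SVP in the gas phase.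

Now the barriers once more, each held against the geometry's own level: how large is each shift, and which way does it go? To begin, going from B3LYP-D3(BJ)/def2-SVP to B3LYP-D3(BJ)/6-31G(d)//B3LYP-D3(BJ)/def2-SVP, in electronic energy in the gas phase, moves the barrier, counted from the reactant at its lowest located minimum, by 0.4 kcal/mol: the two values count as about the same. Next, going from B3LYP-D3(BJ)/def2-SVP to B3LYP/6-31G(d)//B3LYP-D3(BJ)/def2-SVP, in electronic energy in the gas phase, raises the barrier, counted from the reactant at its lowest located minimum, by 6.2 kcal/mol. For the third comparison, going from B3LYP-D3(BJ)/def2-SVP to M06-2X/6-31G(d)//B3LYP-D3(BJ)/def2-SVP, in electronic energy in the gas phase, raises the barrier, counted from the reactant at its lowest located minimum, by 4.2 kcal/mol. Then going from B3LYP-D3(BJ)/def2-SVP to PBE0-D3(BJ)/def2-SVP//B3LYP-D3(BJ)/def2-SVP, in electronic energy in the gas phase, raises the barrier, counted from the reactant at its lowest located minimum, by 2.8 kcal/mol. For the final comparison, going from B3LYP-D3(BJ)/def2-SVP to ωB97X-D/def2-TZVP//B3LYP-D3(BJ)/def2-SVP, in electronic energy in the gas phase, raises the barrier, counted from the reactant at its lowest located minimum, by 6.6 kcal/mol.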